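`Cl[C:3]#[N+:5][N-:7]c1ccccc1.FC(F)(F)[C:8]#[N:6]>>FC(F)(F)[c:8]1[n:7](-c2ccccc2)[n:5][c:3](Cl)[n:6]1`

`c1ccc([N-:7][N+:5]#[CH:3])cc1.FC(F)(F)[C:8]#[N:6]>>FC(F)(F)[c:8]1[n:7](-c2ccccc2)[n:5][cH:3][n:6]1`

One class holds both reactions shown: taken from left to right as drawn, either one is a 1,3-dipolar cycloaddition of a nitrile imine to a cyano group.

In both reactions the left-hand side holds the same cyano compound, whose C8 carries the trifluoromethyl group and is joined to N6 by a triple bond. Beside it stands a nitrile imine with the atoms C3, N5 and N7 in a row: N5 has a formal positive charge, N7 has a formal negative charge and carries the phenyl group, and C3 is triply bonded to N5. The right-hand side of each reaction is a single molecule, built on a five-membered ring of C3, N5, N7, C8 and N6. Two bonds are new there, C3-N6 and N7-C8. The C3-N5 triple bond and the N6-C8 triple bond are gone, with each of these atom pairs still bonded within the ring, and the two formal charges are gone as well.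

The one group changed from one member to the other is the substituent on C3: a chlorine atom in the chloro member, a hydrogen atom in the hydrogen member. On the left-hand side this group sits directly on C3, an atom whose bonds change, at the end of the row opposite N7. On the right-hand side it sits on the same atom, now a ring carbon between N5 and N6, and C3 is one end of the new bond C3-N6.

A reaction energy is, for both members, the difference between the separate, relaxed molecules of the two sides, left-hand side subtracted from right-hand side; the four numbers rest on the structures optimised at B3LYP-D3(BJ)/def2-SVP; the four reaction energies are electronic energies, computed for the gas phase; lower means more negative or less positive, and a lower member is named only where the two differ by more than 1.0 kcal/mol.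

At B3LYP-D3(BJ)/def2-SVP the reaction energy of the chloro member is -90.3 kcal/mol and that of the hydrogen member -86.7 kcal/mol; the difference comes to 3.6 kcal/mol, and the lower value belongs to the chloro member.

The chloro member has a reaction energy of -94.2 kcal/mol at ωB97M-V/def2-TZVP, the hydrogen member one of -89.4 kcal/mol, so that the chloro member lies 4.8 kcal/mol lower.

Run the hydrogen member's reaction forwards and the chloro member's backwards, on paper: the energy of that exchange is the hydrogen member's reaction energy less the chloro member's.

Putting ωB97M-V/def2-TZVP in place of B3LYP-D3(BJ)/def2-SVP shifts the chloro member's reaction energy by -3.9 kcal/mol and the hydrogen member's by -2.7 kcal/mol; the difference reads +3.6 kcal/mol at B3LYP-D3(BJ)/def2-SVP and +4.8 kcal/mol at ωB97M-V/def2-TZVP and so changes by 1.2 kcal/mol.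

Within the class (30 counted pairs from 34 reactions), the median sizes are 2.0 kcal/mol for the shift of a reaction energy and 0.6 kcal/mol for the change of a difference; in eight pairs out of ten the change stays at 1.1 kcal/mol or less; a lower member can be named at B3LYP-D3(BJ)/def2-SVP in 20 pairs: at ωB97M-V/def2-TZVP the same member is lower in 20, the other in none, and the call is too close in none; that count includes this pair.

If a further pair from the class is to be judged, take the difference as it stands at B3LYP-D3(BJ)/def2-SVP and use that value at ωB97M-V/def2-TZVP: eight pairs out of ten stay within 1.1 kcal/mol; the lower member stays the lower in 20 of 20 pairs that can be ranked; for a single reaction energy the median shift is 2.0 kcal/mol, two times the difference's 0.6 kcal/mol or more; whether either level is right in itself, these counts do not say.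

This pair's own difference changes by 1.2 kcal/mol between the two settings, outside the rule's 1.1 kcal/mol; the chloro member stays the lower member, at B3LYP-D3(BJ)/def2-SVP and at ωB97M-V/def2-TZVP.

How often such an estimate holds was counted on some computed cases of the class; for further cases it may hold less often.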